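What happens in this step, `F[C:8][Cl:5].O=[N+]([O-])c1ccc([SiH3:6])cc1>>O=[N+]([O-])c1ccc([SiH2:6][C@H:8](F)[Cl:5])cc1`, and how high is the climb?

Let us begin with the bonds that have to be made and broken. C8-Si6 forms, C8-H6 forms, and Si6-H6 breaks, so H6 leaves silicon and ends up on carbon, while silicon and carbon become joined to each other. The step drawn here, read from left to right, is an insertion of a singlet carbene into the Si-H bond of a hydrosilane. Partner A is `F[C:8][Cl:5]`, which bears Cl5 and C8, and partner B is `O=[N+]([O-])c1ccc([SiH3:6])cc1`, which bears H6 and Si6. Now look at what sits on the reacting atoms. C8 carries two neighbours as drawn, a fluorine and Cl5, and no hydrogen. Si6 carries two other hydrogens beside H6, and a benzene ring with a nitro group at the para position. In the product, C8 holds four neighbours: silicon, hydrogen, fluorine and chlorine. That leaves several questions open. How long are the three bonds at the saddle point, and how far has each come? Which partner gives electrons? What does it cost to bend each partner into shape, and how high is the barrier?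

Take the path itself. The path runs in one stage. The optimised saddle point has 2.69 Å for C8-Si6 and 1.20 Å for C8-H6 and 1.85 Å for Si6-H6 at the transition state. Set beside these stand an Si6-H6 distance of 1.49 Å at the reactant end of the path, a C8-Si6 distance of 1.92 Å at the product end of the path and a C8-H6 distance of 1.10 Å. To place each bond on one scale, turn to bond orders: the bond orders are of Wiberg's kind, in the IAO basis and the charges are IAO charges, at B3LYP-D3(BJ)/def2-SVP. C8-Si6 stands at 60% of its change in bond order at the transition state. At H6 itself, C8-H6 and Si6-H6 are about equally far along at the transition state, with C8-H6 with a bond order of 0.70 at the transition state and Si6-H6 with a bond order of 0.24. The three forming and breaking bonds have made 70% of their change in bond order on average, and this is a late transition state.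

Which partner gives electrons? The gap from the HOMO of partner A to the LUMO of partner B at B3LYP-D3(BJ)/def2-SVP, 4.9 eV, and the gap from the HOMO of partner B to the LUMO of partner A at B3LYP-D3(BJ)/def2-SVP, 4.9 eV, are about the same, and partner B has given up 0.29 e of charge at the transition state. The atom in transit carries a charge of -0.12 e on H6 at the reactant end of the path and a charge of 0.09 e on H6 at the transition state.

Now the energy. Energies are given in electronic energy at ωB97M-V/def2-TZVP//B3LYP-D3(BJ)/def2-SVP in the gas phase and a barrier is counted from the complex of the two partners, unless something else is named. For this step the calculation gives a 13.6 kcal/mol barrier in electronic energy above the complex of the two partners at ωB97M-V/def2-TZVP//B3LYP-D3(BJ)/def2-SVP in the gas phase. Bending the partners into shape comes next: the electronic distortion energy of partner B at B3LYP-D3(BJ)/def2-SVP in the gas phase, 16.3 kcal/mol, is larger than that of partner A, 1.4 kcal/mol. Beyond the saddle point lies the product, with a -67.4 kcal/mol reaction energy in electronic energy between the minima at the two ends of the path at ωB97M-V/def2-TZVP//B3LYP-D3(BJ)/def2-SVP in the gas phase.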